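Good morning, everyone; here is the step for today: `c1coc(/[CH:7]=[CH:8]/COC/[CH:3]=[CH:4]/[CH:5]=[CH2:1])n1>>c1coc([C@@H:7]2[CH2:1][CH:5]=[CH:4][C@@H:3]3COC[C@H:8]32)n1`. What came to mind on a first look? The forecaster thought of a diene running from C1 to C3 and a double bond at C7-C8, joined in one chain. Read the chain with me. C7 carries the oxazole ring and is double-bonded to C8. From C8 a tether of two methylene groups around an ether oxygen runs to C3, and the diene ends in the methylene carbon C1. Two bonds form, C1-C7 and C3-C8. C5-C4 rises to a double bond, while C1-C5, C4-C3 and C7-C8 each drop to a single bond. Now count the rings in the product: you find a six-membered carbon ring fused to a five-membered ring that holds the ether oxygen.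

As drawn, from left to right, this step is an intramolecular Diels-Alder reaction.

What would you predict from the drawing alone? The forecaster reasoned that the oxazole ring would stabilise a developing radical or partial charge at C7. It concluded that the bond to the other carbon, C3-C8, should be the more advanced one. The forecaster argued that the short tether would keep C3 and C8 close, and that C1 and C7 would remain the remote ends. It expected C3-C8 to be the shorter bond at the saddle point and C1-C7 to be appreciably longer.

And the look of the saddle point? The forecaster pictured both forming bonds still long there, and it concluded that the transition state would be central.

What about the height of the barrier? The forecaster judged the diene unactivated and the C7-C8 double bond only weakly activated by the oxazole ring. It reasoned that the tether would spare much of the cost of bringing the partners together. It also expected reaching the trans ring fusion to cost a little.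

Now let us turn to the calculation. The path has a single stage, and its saddle point has a single imaginary frequency of 458i cm-1. The shape of the transition state is trans: the two atoms on the carbons of the reacting bond that lie in neither ring are on opposite sides of that bond. What does the motion across the saddle look like? C1-C7 makes up 41% of the stretching of the two forming bonds in the imaginary mode, and C3-C8 makes up 59% of the stretching of the two forming bonds in the imaginary mode.

How far apart are the reacting carbons? The optimised structure has C1-C7 at 2.42 Å at the transition state. The forecast of 2.45 Å for C1-C7 is 0.03 Å longer than the calculated value and counts as a hit. At the other end of the diene you meet C3-C8 at 2.06 Å. The forecast of 2.12 Å for C3-C8 is 0.06 Å longer than the calculated value and counts as a hit. Set these beside the finished bonds, with C1-C7 at 1.55 Å at the product end of the path and C3-C8 at 1.53 Å.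

Next we ask how far the electrons have moved, and for that you need the definitions: the charges are IAO charges and the bond orders are of Wiberg's kind, in the IAO basis, at B3LYP-D3(BJ)/def2-SVP. The two forming bonds carry a C1-C7 bond order of 0.29 at the transition state and a C3-C8 bond order of 0.43. Along the diene you read a C1-C5 bond order of 1.55, a C5-C4 bond order of 1.38 and a C4-C3 bond order of 1.41. The old double bond of the chain shows a C7-C8 bond order of 1.40. Where does that place the saddle point on the path? C1-C7 has made 30% of its change in bond order, and C3-C8 has made 44% of its change in bond order. The two forming bonds have made 37% of their change in bond order on average, with a synchronicity of 0.81 at the transition state. The blind forecast that the transition state would be central does not hold: the transition state is early.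

Finally, the energies. What follows is electronic energy with zero-point energy at PBE0-D3(BJ)/def2-SVP on geometries from B3LYP-D3(BJ)/def2-SVP in the gas phase, with each barrier counted from the reactant at its lowest located minimum, wherever nothing else is named. The two ends of the path are separated by a -35.1 kcal/mol reaction energy between the reactant and the product, each at its lowest located minimum, in electronic energy with zero-point energy at PBE0-D3(BJ)/def2-SVP//B3LYP-D3(BJ)/def2-SVP in the gas phase. And the climb to the saddle point? The calculation gives a 20.3 kcal/mol barrier above the reactant at its lowest located minimum, in electronic energy with zero-point energy at PBE0-D3(BJ)/def2-SVP//B3LYP-D3(BJ)/def2-SVP in the gas phase. The blind forecast of 24.0 kcal/mol for the barrier in electronic energy with zero-point energy above the reactant at its lowest located minimum at PBE0-D3(BJ)/def2-SVP//B3LYP-D3(BJ)/def2-SVP in the gas phase lies 3.7 kcal/mol over the calculated value.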